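The question is how the step `CN(C[CH:6]=[O:9])[CH3:4]>>CN1C[CH:6]([OH:9])[CH2:4]1` changes its bonds and how far its barrier is corrected. As drawn, C6 is an aldehyde carbon, doubly bonded to O9 and bearing one hydrogen and a methylene group, and that methylene group links C6 to a tertiary amine nitrogen; C4 is one of the two methyl carbons on this nitrogen, and H4 is one of its three hydrogens. Sorted by what happens to the bonds, this step stands with steps that start from one molecule, from two public data sets, recomputed at one level, in which likewise a carbon-carbon bond forms, a hydrogen-oxygen bond forms, a carbon-hydrogen bond breaks and a carbon-oxygen double bond becomes a single bond. The sorting looks at the changing bonds and at which of them share an atom, at nothing beyond in the molecule; the members hold up to 10 non-hydrogen atoms. C4 carries nothing beyond its hydrogens and the amine nitrogen, and O9 carries no hydrogen in the reactant, which is an open chain with no ring. C4-H4 breaks and O9-H4 forms, so H4 ends on the oxygen. C4-C6 forms between the methyl carbon and the aldehyde carbon, and C6-O9 drops to a single bond. At the saddle point, C4, H4, O9 and C6 form a ring of four atoms. The product has a new ring of four atoms, an azetidine made of the nitrogen, C4, C6 and the methylene carbon; in it C4 is a methylene carbon, and C6 bears one hydrogen and a hydroxyl group made of O9 and the former H4. One level throughout, B3LYP-D3(BJ)/def2-SVP, gas phase, geometries and harmonic frequencies included; in this class one molecule passes through the saddle point; each barrier is taken from the minimum at the reactant end of the path. Zero-point energy is what a molecule's vibrations keep at absolute zero; a barrier takes in its change from starting point to saddle point. The electronic barrier of this step, 91.0 kcal/mol, becomes 87.9 kcal/mol with zero-point energy: the correction amounts to -3.1 kcal/mol. 96 steps of the class are counted: their median correction is -3.5 kcal/mol, and four of five run from -4.5 kcal/mol to -2.6 kcal/mol; this step's correction lies inside that range. On a further step of the class take 3.5 kcal/mol off the electronic barrier and keep a margin of 1.0 kcal/mol: that held in at least four of five counted steps. What the median correction gives here, 87.5 kcal/mol, misses the computed 87.9 kcal/mol by 0.4 kcal/mol: inside the margin.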